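How far does the barrier of this step differ from one level of theory to another?

The bonds to make and break come straight from the reaction as drawn, `CCC/[C:7](=[C:6](\C)[N-:10][N+:1]#[C:5]C)[CH3:3]>>CCC[C:7](/[C:6](C)=[N:10]\[N:1]=[CH:5]\C)=[CH2:3]`: H3-C5 forms and H3-C3 breaks. Now read the two sides atom by atom. On the left, C3 is a methyl carbon on C7. C7 also carries a propyl chain and is double-bonded to C6, and C6 bears a methyl group and N10. N10 has the negative charge and is joined to N1, which has the positive charge and a triple bond to C5, and C5 carries a methyl group. On the right, the formal charges are gone and C5 holds the former H3 beside its methyl group. C3-C7 rises to a double bond, C7-C6 drops to a single bond, and C6-N10 rises to a double bond. N1-C5 is drawn double on this side.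

The step drawn here, read from left to right, is a [1,6] shift of hydrogen from a methyl group, cis to the dipole on the far carbon of the vinyl group, to the nitrile carbon of an N-vinyl nitrile imine, giving an azine. This shift is one of two rival steps of this nitrile imine, and this calculation does not show it to beat the other, ring closure to a 4H-pyrazole.

Now to your question. The saddle point and the minima on both sides of it were optimised at B3LYP-D3(BJ)/def2-SVP in the gas phase. Each other level named below is a single point on those geometries. So three things stay open. What does each other level do to the barrier? How high is the barrier at each level? And what is the energy of the whole reaction?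

For the counting, unless something else is named, an energy here is an electronic energy at B3LYP-D3(BJ)/def2-SVP in the gas phase and a barrier is counted from the reactant at its lowest located minimum.

Take the shifts before the barriers themselves, one level at a time. What happens with B3LYP/6-31G(d)? In electronic energy in the gas phase, the change from B3LYP-D3(BJ)/def2-SVP to B3LYP/6-31G(d)//B3LYP-D3(BJ)/def2-SVP moves the barrier, counted from the reactant at its lowest located minimum, by 0.1 kcal/mol: the two values count as about the same. And with B3LYP/def2-SVP? In electronic energy in the gas phase, the change from B3LYP-D3(BJ)/def2-SVP to B3LYP/def2-SVP//B3LYP-D3(BJ)/def2-SVP moves the barrier, counted from the reactant at its lowest located minimum, by 0.8 kcal/mol: the two values count as about the same.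

Now for the heights themselves: the barrier in electronic energy above the reactant at its lowest located minimum in the gas phase, always with the saddle point and the minima on both sides as optimised at B3LYP-D3(BJ)/def2-SVP, comes to 23.6 kcal/mol at B3LYP-D3(BJ)/def2-SVP, 23.5 kcal/mol at B3LYP/6-31G(d) and 24.4 kcal/mol at B3LYP/def2-SVP.

Last comes the reaction as a whole, from the charged starting structure to the neutral azine. The geometry's own level gives a -20.8 kcal/mol reaction energy at B3LYP-D3(BJ)/def2-SVP in the gas phase, in electronic energy, between the reactant and the product, each at its lowest located minimum. The next single point gives a -22.1 kcal/mol reaction energy at B3LYP/6-31G(d)//B3LYP-D3(BJ)/def2-SVP in the gas phase, in electronic energy, between the reactant and the product, each at its lowest located minimum. The remaining one gives a -19.6 kcal/mol reaction energy at B3LYP/def2-SVP//B3LYP-D3(BJ)/def2-SVP in the gas phase, in electronic energy, between the reactant and the product, each at its lowest located minimum.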